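Question: which bonds are made and broken in `CO[B:6](OC)[CH2:8]/[CH:7]=[CH:1]/Cl.FC(F)C[CH:2]=[O:4]>>CO[B:6](OC)[O:4][C@H:2](CC(F)F)[C@@H:1](Cl)[CH:7]=[CH2:8]`, what sits at the reacting atoms, and what barrier does the calculation give for this step?

The bonds to be made are C1-C2 and B6-O4, and the bond to be broken is C8-B6.

The step drawn here, read from left to right, is an allylboration of an aldehyde.

In the boron compound, the three-coordinate boron atom B6 bears two methoxy groups and the methylene carbon C8. C8 is joined to C7, and C7 carries a double bond to C1. C1 bears a hydrogen and a chlorine atom, and the chlorine and C8 stand trans across that double bond. The other molecule is an aldehyde. Its carbonyl carbon C2 bears a hydrogen and a methylene group, and that methylene group is joined to a carbon with two fluorine atoms and one hydrogen. O4 is the carbonyl oxygen, double-bonded to C2.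

C1-C2 joins the chlorine-bearing alkene carbon to the carbonyl carbon, and B6-O4 joins boron to the carbonyl oxygen. C8-B6 breaks, C7-C8 rises to a double bond, C1-C7 drops to a single bond, and O4-C2 drops to a single bond. At the saddle point, the reacting atoms B6, O4, C2, C1, C7 and C8 form a ring of six atoms in a chair.

The product carries a vinyl group, made of C7 and C8, on C1. C1 now bears chlorine, hydrogen, that vinyl group and C2, while C2 bears hydrogen, O4 and the fluorinated chain. B6 now bears three oxygen atoms: O4 and those of the two methoxy groups. C1 and C2 are stereocentres, each drawn with a defined configuration.

The geometries come from B3LYP-D3(BJ)/def2-SVP; the barriers, electronic energies in the gas phase, count from the complex of the two partners. The barriers here count from the complex to which the two molecules first bind: at B3LYP-D3(BJ)/def2-SVP it lies 10.8 kcal/mol below them, and from them the barrier would read -1.2 kcal/mol, a negative number. One caution: in a basis of this size each partner borrows the other's basis functions once the two are close, which lowers the complex and the transition state by a few kcal/mol against the separated molecules (basis-set superposition). The barrier of this step: 9.6 kcal/mol at B3LYP-D3(BJ)/def2-SVP; 12.5 kcal/mol at B3LYP-D3(BJ)/def2-TZVP; the move, +2.9 kcal/mol. The class's own record, 112 steps computed alike: a median move of +3.2 kcal/mol, eight of ten from +2.5 kcal/mol to +3.6 kcal/mol: this step lies inside that span. The barrier at B3LYP-D3(BJ)/def2-SVP with the class's median added came within 0.7 kcal/mol of the barrier at B3LYP-D3(BJ)/def2-TZVP in eight of ten or more of these steps: allow for as much on a next step of the class. This step's own sum, 12.8 kcal/mol, misses its barrier at B3LYP-D3(BJ)/def2-TZVP by 0.3 kcal/mol: within the allowance; taken as it is, the barrier at B3LYP-D3(BJ)/def2-SVP misses that at B3LYP-D3(BJ)/def2-TZVP by 2.9 kcal/mol; this step is one of the 112 steps counted.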